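`CC(=O)O[C:4]1=[CH:8][CH:3]=[C:7](C)[CH2:5][S:9](=O)(=O)[CH2:2]1`

Look for C5-S9 and C2-S9, the two bonds that have to break, in this reaction: `CC(=O)O[C:4]1=[CH:8][CH:3]=[C:7](C)[CH2:5][S:9](=O)(=O)[CH2:2]1>>CC(=O)O[C:4](/[CH:8]=[CH:3]\[C:7](C)=[CH2:5])=[CH2:2].O=[S:9]=O`. The step drawn here, read from left to right, is a cheletropic loss of sulfur dioxide from a 2,7-dihydrothiepine 1,1-dioxide to a hexa-1,3,5-triene whose middle double bond is cis along the chain. Is any new pair of atoms joined? No: the drawing shows no bond to make between atoms that were apart, only new double bonds along the carbon chain. What do you have on the left? A seven-membered ring of S9, C2, C4, C8, C3, C7 and C5. S9 carries two oxygens and sits between two methylene carbons, C2 and C5. C4 bears the acetoxy group through its ester oxygen, and C7 bears a methyl group. Where are the ring's double bonds? They are C4-C8 and C3-C7, joined by the single bond C3-C8. What is new on the right? The ring is open, and S9 leaves with its two oxygens as sulfur dioxide. C4-C2, C3-C8 and C5-C7 each rise to a double bond, while C8-C4 and C7-C3 each drop to a single bond. C2 and C5 are now the methylene ends of the triene. On geometries from B3LYP-D3(BJ)/def2-SVP throughout: electronic energies in the gas phase, with barriers from the reactant at its lowest located minimum. At B3LYP/def2-SVP this step's barrier is 17.5 kcal/mol, at B3LYP-D3(BJ)/def2-SVP 19.1 kcal/mol: a move by +1.6 kcal/mol. Over 109 steps of the class, computed alike, that change has a median of +1.6 kcal/mol; its middle eight tenths run from +0.8 kcal/mol to +1.8 kcal/mol: this step lies inside that span. For a next step computed alike expect the barrier at B3LYP-D3(BJ)/def2-SVP within 0.8 kcal/mol of its barrier at B3LYP/def2-SVP plus the class's median: of the steps counted, eight of ten or more bear that out. This step itself: 17.5 kcal/mol at B3LYP/def2-SVP against 19.1 kcal/mol at B3LYP-D3(BJ)/def2-SVP, 1.6 kcal/mol apart; with the median added 19.1 kcal/mol, 0.0 kcal/mol apart: within the allowance. This step is not among the 109 steps counted. On the same geometries the more reliable ωB97M-V/def2-TZVP gives this step a barrier of 35.8 kcal/mol.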